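`C[Si](C)(C)[C@H:4]1[C:9](=O)[CH:5]=[C:7]1c1ccoc1`

C9-C4 has to break in `C[Si](C)(C)[C@H:4]1[C:9](=O)[CH:5]=[C:7]1c1ccoc1>>C[Si](C)(C)/[CH:4]=[C:7](/c1ccoc1)[CH:5]=[C:9]=O`, and no pair of atoms unbonded on the left is joined on the right. The step drawn here, read from left to right, is an electrocyclic ring opening of a cyclobutenone to a vinylketene.

On the left stands a four-membered carbon ring made up of C4, C9, C5 and C7. C9 is its ketone carbon, and C5 and C7 share its double bond. On the right stands an open chain that runs from C4 through C7 and C5 to C9, with a ketene unit at its C9 end. Loss of C9-C4 makes C4 and C9 the two ends of that chain. C7-C4 rises to a double bond, C5-C7 drops to a single bond, and C9-C5 rises to a double bond. C9 then bears double bonds to C5 and to oxygen. The trimethylsilyl group stands on C4, at one end of the broken bond, and C4 is a stereocentre on the left side alone. The furan ring stands on C7. The new C7-C4 double bond is drawn with the trimethylsilyl group and the furan ring trans to each other, which places the trimethylsilyl group cis to C5.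

Both reaction energies are taken between the reactant and the product, each at its lowest located minimum, the reactant side's energy being taken off the product side's; throughout this class one molecule becomes another; the geometries, the harmonic frequencies and the energies all come from one level, B3LYP-D3(BJ)/def2-SVP in the gas phase. This step's reaction energy: 2.7 kcal/mol in electronic energy, 1.7 kcal/mol with zero-point energy; the correction is -1.0 kcal/mol. Zero-point energy is what vibrations hold even at absolute zero; the number of molecules stays the same, so no free motion is traded for vibration: the correction comes from vibrations that have grown stiffer or softer. Across all classes, over 14,077 computed steps in which one molecule becomes another (none larger than 26 non-hydrogen atoms), the correction has a median of 0.0 kcal/mol, and four in five lie between -0.9 kcal/mol and +1.8 kcal/mol; for any such step of a class not counted here the electronic reaction energy stands as the estimate; margin 1.8 kcal/mol. Counting this class alone, 919 steps give a median correction of -1.0 kcal/mol, four in five between -1.3 kcal/mol and -0.6 kcal/mol; the step told here stands inside that range. With the class known, take 1.0 kcal/mol off a further step's electronic reaction energy to get the one with zero-point energy, with a margin of 0.4 kcal/mol, as far as that range reaches from the median; the margins told here describe the correction's spread, not the reaction energy's accuracy. This step by the coarser rule: 2.7 kcal/mol unchanged, against 1.7 kcal/mol from the calculation, a gap of 1.0 kcal/mol, inside that rule's margin of 1.8 kcal/mol. With the class's median, 2.7 kcal/mol less 1.0 kcal/mol, the estimate for this step, 1.7 kcal/mol, meets the computed value to the tenth; on this step the class's rule is the closer of the two.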